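`CCC(=O)[C:1](=[CH2:8])[CH2:7][N+:5](C)(C)[O-:2]>>CCC(=O)[C:1]([CH2:8][O:2][N:5](C)C)=[CH2:7]`

`CC(=O)N(C)[C:1](=[CH2:8])[CH2:7][N+:5](C)(C)[O-:2]>>CC(=O)N(C)[C:1]([CH2:8][O:2][N:5](C)C)=[CH2:7]`

As drawn, from left to right, either reaction is a [2,3]-Meisenheimer rearrangement of an allylic amine oxide.

The propanoyl member and the acetyl(methyl)amino member share everything that reacts. Each starts as a molecule that is neutral overall but has two formal charges: N5 carries the plus, with two methyl groups, the allylic carbon C7 and O2 attached, and O2 carries the minus. C7 is bonded to C1, and C1 is double-bonded to the terminal methylene carbon C8. Reading along the chain: O2, N5, C7, C1, C8. In both reactions C8-O2 forms and C7-N5 breaks. As drawn, C1-C7 rises to a double bond and C8-C1 drops to a single bond. The nitrogen-oxygen bond stays.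

The one change is the group on C1. In the propanoyl member it is a propanoyl group, attached through its carbonyl carbon. In the acetyl(methyl)amino member it is an acetyl(methyl)amino group, attached through its nitrogen, which also bears a methyl and an acetyl group. C1 itself neither forms nor breaks a bond as drawn, but it is bonded directly to C7 and C8, so the group sits next to the carbons where bonds are made and lost.

Each product has no formal charges: N5 keeps its two methyl groups and is bonded to O2, O2 to C8, and C8 to C1. C1 now carries the terminal methylene C7 and the unchanged group.

For either member a barrier is the height above the reactant at its lowest located minimum; the kind of energy and the level stay the same throughout: electronic energy, at B3LYP-D3(BJ)/def2-SVP; two barriers that lie 1.0 kcal/mol or less apart count as too close to call; one set of geometries, from the gas phase, serves both media.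

In the gas phase the barrier is 10.0 kcal/mol for the propanoyl member and 13.4 kcal/mol for the acetyl(methyl)amino member: the two lie 3.4 kcal/mol apart, and the propanoyl member has the lower barrier.

The barriers in a conductor-like polarizable continuum model of acetonitrile are 14.2 kcal/mol for the propanoyl member and 16.7 kcal/mol for the acetyl(methyl)amino member; the propanoyl member's is the lower by 2.5 kcal/mol.

From the gas phase to the conductor-like model of acetonitrile the propanoyl member's barrier moves by +4.2 kcal/mol and the acetyl(methyl)amino member's by +3.3 kcal/mol; taken as the acetyl(methyl)amino member's barrier less the propanoyl member's, the gap is +3.4 kcal/mol in the gas phase and +2.5 kcal/mol in the conductor-like model of acetonitrile, a move of 0.9 kcal/mol.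

For the 196 pairs counted in this class, which 103 reactions make up, a single barrier moves by a median of 4.2 kcal/mol, the gap of a pair by a median of 0.8 kcal/mol, signs left aside; eight of ten gaps stay within 1.4 kcal/mol; the order that is called in the gas phase, in 110 pairs, stands in the conductor-like model of acetonitrile in 99, is turned round in none and is too close to call in 11; this pair is among those counted.

Should a further pair of this class come up, what the gap is in the gas phase serves as the estimate in the conductor-like model of acetonitrile, and eight of ten stay within 1.4 kcal/mol of that; against a gap's 0.8 kcal/mol, a barrier's own median move is 4.2 kcal/mol: twice as much or more; how true the continuum model is lies outside these numbers.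

The gap of this pair moves by 0.9 kcal/mol, which lies within the 1.4 kcal/mol that covers eight cases of ten; the order of the two holds, with the propanoyl member the lower in the gas phase as in the conductor-like model of acetonitrile.

How often such an estimate holds was counted on some computed cases of the class; for further cases it may hold less often.

Outside that comparison, on the same geometries, the more reliable ωB97M-V/def2-TZVP gives gas-phase barriers of 17.3 kcal/mol for the propanoyl member and 24.0 kcal/mol for the acetyl(methyl)amino member.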